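The bonds to make in `COC(=O)[N:6]=[N+:7]=[N-:8].COC[CH:1]=[CH2:4]>>COC[C@@H:1]1[N:8]=[N:7][N:6](C(=O)OC)[CH2:4]1` are N6-C4, which forms between the azide nitrogen attached to the ester group and the methylene end of the alkene, and N8-C1, which forms between the free end nitrogen of the azide and the alkene carbon carrying the substituent. No bond is drawn as breaking outright, but N6-N7 drops to a single bond and C4-C1 drops to a single bond. The first partner is a small azide: the chain N6, N7, N8 is attached to the carbonyl carbon of a methyl ester group, with a formal plus charge on N7 and a formal minus charge on N8. The second is allyl methyl ether, a terminal alkene in which C1 carries one hydrogen and a methoxymethyl group, while C4 is a plain methylene end. What is new in the product is a ring of five atoms, in which N6 bears the ester group, C1 bears the methoxymethyl group and is a stereocentre, C4 is a ring methylene, and N7 and N8 carry no formal charge.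

33 reactions that we have computed ourselves make up a card (a summary in numbers, counted over reactions of one class) of this reaction's class: each is, as drawn, a 1,3-dipolar cycloaddition of an azide to an alkene; they all pair an azide with a monosubstituted alkene; for each the path counted is the one that bonds the substituted carbon of the alkene to the terminal nitrogen of the azide. At ωB97M-V/def2-TZVP//B3LYP-D3(BJ)/def2-SVP in the gas phase, all energies are electronic; a barrier counts from the separated molecules. The card's median barrier is 18.4 kcal/mol, and eight of ten of its barriers lie between 16.0 kcal/mol and 23.8 kcal/mol. Tried on its own members, each left out in turn, the median of the others misses the calculated barrier by 2.7 kcal/mol on the mean; 45% of these estimates lie within two kcal/mol. The card's estimate for this reaction, made without it, comes to 18.4 kcal/mol. Computed for this reaction itself, the barrier is 20.5 kcal/mol. Held against the range that eight in ten of the card's barriers fill, this barrier lies inside it. The estimate came out 2.1 kcal/mol too low, a miss smaller than the card's mean error of 2.7 kcal/mol. At the saddle point, eight of ten of the card's reactions show N6-C4 at 2.03 Å to 2.17 Å; estimate 2.11 Å, calculation 2.16 Å; eight of ten of the card's reactions show N8-C1 at 2.13 Å to 2.25 Å; estimate 2.20 Å, calculation 2.15 Å. To within 0.03 Å the calculation has the two forming bonds equally long, whereas the estimate makes N8-C1 the longer.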